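At first sight the forecaster judged that the two carbon ends of the ylide would not be alike. The drawing that prompted this is `C/[N+:2]([CH2-:8])=[CH:3]\[C:4](C)=O.COC[C:1]#[CH:5]>>COC[C:1]1=[CH:5][C@@H:3]([C:4](C)=O)[N:2](C)[CH2:8]1`. The step drawn here, read from left to right, is a 1,3-dipolar cycloaddition of an azomethine ylide to an alkyne. In terms of that drawing, partner A is `[CH2-:8]/[N+:2](C)=[CH:3]/[C:4](C)=O`, which bears N2, C3, C4 and C8, and partner B is `[CH:5]#[C:1]COC`, which bears C1 and C5.

The drawing puts a formal positive charge on N2 and a formal negative charge on C8, with a double bond from N2 to C3. N2 also carries a methyl group. C3 bears a hydrogen and the acetyl group, whose carbonyl carbon is C4, while C8 is a methylene end. In partner B the triple bond joins C5, which bears the terminal hydrogen, to C1, which bears the methoxymethyl group. Two bonds form, C3-C5 and C8-C1. The drawn product has a five-membered ring holding one nitrogen atom and one carbon-carbon double bond.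

The forecaster reasoned that the acetyl group would make C3 the stabilised end of the ylide. It reasoned that the unsubstituted C8 would be the more nucleophilic end, but this is probably mistaken, as the nucleophilic end of such a stabilised ylide is usually the enolate-like carbon, here C3. In the forecaster's view the methoxymethyl group on C1 would be a weak donor with no conjugation. The forecaster concluded that partner B would be neither strongly electron-poor nor electron-rich. With no strong polarising substituent on partner B, the two new bonds should be similar in length but not identical. The forecaster expected C8-C1 to be somewhat shorter than C3-C5 at the transition state. The barrier should come from two features together: a ylide stabilised by the acetyl group and an alkyne with no low-lying empty orbital. The forecaster inferred an early transition state from a ring closure it judged exothermic.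

The path treated here has the acetyl carbonyl group s-cis to the reacting N2-C3 double bond at its transition state. The optimised saddle point of the step has a single imaginary frequency of 323i cm-1. On the acetyl side of the ring the computed structure has a C3-C5 distance of 2.45 Å at the transition state. The forecast of 2.35 Å for C3-C5 proved 0.10 Å too short, which counts as a hit. The methylene side shows a C8-C1 distance of 2.33 Å. The forecast of 2.22 Å for C8-C1 proved 0.11 Å too short, which counts as a hit. Set side by side, C8-C1 at the transition state, 2.33 Å, is shorter than C3-C5, 2.45 Å. The path ends at a C3-C5 distance of 1.51 Å at the product end of the path and a C8-C1 distance of 1.51 Å. The motion over the saddle point involves both of these bonds. Of the stretching of the two forming bonds in the imaginary mode, C8-C1 makes up 65%.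

For the electronic side of the question, the bond orders are of Wiberg's kind, in the IAO basis and the charges are IAO charges, at B3LYP-D3(BJ)/def2-SVP. The bond order of C3-C5 at the transition state, 0.22, and that of C8-C1, 0.26, are about the same. At the transition state, C8-C1 and C3-C5 are about equally far along, with a synchronicity of 0.93 at the transition state. The transition state also has C5-C1 with a bond order of 2.58 at the transition state, C3-C4 with a bond order of 1.15 and C8-N2 with a bond order of 1.39. On average the two forming bonds stand at 24% of their change in bond order. The blind forecast that the transition state would be early holds: this is an early transition state. The path has a single stage.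

The energetic account comes next. Energies are given in electronic energy at B3LYP-D3(BJ)/def2-TZVP//B3LYP-D3(BJ)/def2-SVP in the gas phase and a barrier is counted from the separated molecules, unless something else is named. Deforming each partner to its transition-state geometry has a cost: the electronic distortion energy of partner A at B3LYP-D3(BJ)/def2-SVP in the gas phase, 7.5 kcal/mol, and that of partner B, 7.7 kcal/mol, are about the same. The two distorted partners then meet with an electronic interaction energy of -14.4 kcal/mol between the two distorted partners at the transition state at B3LYP-D3(BJ)/def2-SVP in the gas phase. On the orbital side, the gap from the HOMO of partner A to the LUMO of partner B at B3LYP-D3(BJ)/def2-SVP, 5.8 eV, and the gap from the HOMO of partner B to the LUMO of partner A at B3LYP-D3(BJ)/def2-SVP, 5.9 eV, are about the same. The whole step carries a reaction energy of -65.3 kcal/mol in electronic energy between the separate, relaxed molecules of the two sides at B3LYP-D3(BJ)/def2-TZVP//B3LYP-D3(BJ)/def2-SVP in the gas phase. For the climb itself, the calculation has a barrier of 4.2 kcal/mol in electronic energy above the separated molecules at M06-2X/def2-TZVP//B3LYP-D3(BJ)/def2-SVP in the gas phase. Its counterpart is a barrier of 3.4 kcal/mol in electronic energy above the separated molecules at B3LYP-D3(BJ)/def2-TZVP//B3LYP-D3(BJ)/def2-SVP in the gas phase. The blind forecast of 14.0 kcal/mol for the barrier in electronic energy above the separated molecules at B3LYP-D3(BJ)/def2-TZVP//B3LYP-D3(BJ)/def2-SVP in the gas phase proved 10.6 kcal/mol too high. B3LYP-D3(BJ)/def2-TZVP puts this step's reaction energy too high: on the same geometries ωB97M-V/def2-TZVP gives -76.4 kcal/mol.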